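How far along its path does the saddle point of this step lie, and where does that put it among steps of the same kind?

Let us start at the reactant end of the path, where every bond is still as drawn on the left of the arrow: `C[C:6](C)=[CH:1][N+](=O)[O-].Fc1ccc([C:10](=[O:2])[O:7][OH:4])cc1>>C[C:6]1(C)[C@@H:1]([N+](=O)[O-])[O:4]1.Fc1ccc([C:10]([OH:2])=[O:7])cc1`.

As drawn, from left to right, this step is an epoxidation of an alkene by a peracid (the Prilezhaev reaction).

Take the left side one molecule at a time. The first reactant, `C[C:6](C)=[CH:1][N+](=O)[O-]`, is an alkene, and its double bond joins C6 to C1. C6 carries two methyl groups and no hydrogen. C1 carries one hydrogen and a nitro group, drawn with a formal positive charge on nitrogen and a formal negative charge on one of its oxygens. The second reactant, `[O:2]=[C:10]([O:7][OH:4])c1ccc(F)cc1`, is the peracid. Its chain runs from C10, which is double-bonded to O2, through O7 and O4 to H4. O4 is therefore the terminal oxygen of the peroxy unit, and it holds the hydrogen. C10 stands on a benzene ring, and a fluorine sits on the ring carbon para to the one bearing C10.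

Now read the right side. In `C[C:6]1(C)[O:4][C@@H:1]1[N+](=O)[O-]`, O4 is attached to both C6 and C1, so a ring closes. The two methyl groups remain on C6, and the hydrogen and the nitro group remain on C1. The other product, `[O:7]=[C:10]([OH:2])c1ccc(F)cc1`, is the carboxylic acid that is left behind. Here C10 holds O7 as its double-bonded oxygen, and O2 now carries the former H4.

Set the two sides against each other, and the account of the bonds is plain. Three bonds form: C6-O4, C1-O4 and H4-O2. Two bonds break: O4-H4 and O4-O7. Three bonds change their order in the same step: C6-C1 drops to a single bond, O7-C10 rises to a double bond, and C10-O2 drops to a single bond. Follow the atoms and you see that O4 passes from the peracid to the alkene, while O7 stays on C10. H4 passes from O4 to O2, and both of those oxygens start in the same molecule. The question for the saddle point is how far these eight changes have come.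

A bond's progress is the share made of its change in Wiberg bond order from end to end of the path; the energies, electronic, in the gas phase, at B3LYP-D3(BJ)/def2-SVP, count from the complex of the two partners.

The barrier comes to 25.6 kcal/mol, the reaction energy to -52.4 kcal/mol.

At the saddle point C6-O4 measures 2.01 Å (bond order 0.31), C1-O4 measures 2.02 Å (bond order 0.34), H4-O2 measures 1.53 Å (bond order 0.20), O4-H4 measures 1.03 Å (bond order 0.66) and O4-O7 measures 1.85 Å (bond order 0.50).

The 176 steps of its class, computed alike, have a median of 27% for how far the several forming and breaking bonds have come at the saddle point, and eight of ten lie between 23% and 31%; here it is 32% on the mean: this step lies at the upper edge of that span, within a point of its end.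

Cut in two at their median reaction energy, -53.6 kcal/mol, these steps part so: the more downhill half has its saddle points at a median of 27%, the other half at 29%: in this class the bonds have come less far at the saddle points of the more downhill steps; this step is of the less downhill half.

Three classes computed alike, in the order of their median reaction energies, each with that median and with the median of how far the bonds have come at its saddle points: this step's own class, 176 steps: -53.6 kcal/mol, 27%; 118 steps of the kind a six-electron ring closure of a dienylketene to a cyclohexa-2,4-dienone: -28.6 kcal/mol, 27%; 482 steps of the kind a retro-hetero-Diels-Alder loss of carbon dioxide from a 3,6-dihydro-2-pyranone to a diene: -0.4 kcal/mol, 53%.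

A next step of this step's class has 4 points to allow for around the class's median: eight of ten or more of its steps keep within that; less far the more downhill that next step is.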